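Look at the drawing before anything else: `[CH:6]#[N+:3][NH-:7].CCOC(=O)[C:4]1=[CH:1]CCCC1>>CCOC(=O)[C@@:4]12CCCC[C@@H:1]1[CH:6]=[N:3][NH:7]2`. On the left, three atoms stand in a row. C6 carries one hydrogen, N3 in the middle carries the positive charge, and N7 carries a hydrogen and the negative charge. In the other reactant, C4 and C1 share the double bond of a six-membered ring. C4 carries the ethyl ester group, and C1 carries one hydrogen.

As drawn, from left to right, this step is a 1,3-dipolar cycloaddition of a nitrile imine to an alkene. Which bonds must form? C6-C1 closes at one end and N7-C4 at the other, so two bonds form and a new five-membered ring appears on the old one. C1-C4 drops to a single bond, and N3-C6 drops from a triple to a double bond.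

Where does the geometry come from? The saddle point and the minima on both sides were optimised at B3LYP-D3(BJ)/def2-SVP, and every other level here is a single point on those geometries. At the saddle point the reacting atoms form a ring of five atoms, and the arrangement is s-cis: the oxygen of the carbonyl group on C4 stands on the same side of its bond to C4 as the double bond C1-C4.

So you have two open questions. How high is the barrier, and how far does the number differ from level to level? Here the level is B3LYP-D3(BJ)/def2-SVP in the gas phase, energies are told in electronic energy and a barrier is measured from the separated molecules, save where something else is named. The calculation finds a barrier that comes to 3.0 kcal/mol above the separated molecules, in electronic energy at B3LYP-D3(BJ)/def2-SVP in the gas phase. For the whole step you have a reaction energy of -59.4 kcal/mol between the separate, relaxed molecules of the two sides, in electronic energy at B3LYP-D3(BJ)/def2-SVP in the gas phase.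

Now the single points, and B3LYP/6-31G(d) comes next. You get a barrier that comes to 10.9 kcal/mol above the separated molecules, in electronic energy at B3LYP/6-31G(d)//B3LYP-D3(BJ)/def2-SVP in the gas phase. The two sides of the step stand at a reaction energy of -52.4 kcal/mol between the separate, relaxed molecules of the two sides, in electronic energy at B3LYP/6-31G(d)//B3LYP-D3(BJ)/def2-SVP in the gas phase. From B3LYP-D3(BJ)/def2-SVP to B3LYP/6-31G(d)//B3LYP-D3(BJ)/def2-SVP the barrier, counted from the separated molecules, rises by 7.9 kcal/mol; both barriers are in electronic energy in the gas phase.

What about M06-2X/6-31G(d)? This single point yields a barrier that comes to 4.5 kcal/mol above the separated molecules, in electronic energy at M06-2X/6-31G(d)//B3LYP-D3(BJ)/def2-SVP in the gas phase. Beside it stands a reaction energy of -68.8 kcal/mol between the separate, relaxed molecules of the two sides, in electronic energy at M06-2X/6-31G(d)//B3LYP-D3(BJ)/def2-SVP in the gas phase. From B3LYP-D3(BJ)/def2-SVP to M06-2X/6-31G(d)//B3LYP-D3(BJ)/def2-SVP the barrier, counted from the separated molecules, rises by 1.5 kcal/mol; both barriers are in electronic energy in the gas phase.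

Change the basis set, and you arrive at M06-2X/6-311+G(d,p). Here you find a barrier that comes to 6.1 kcal/mol above the separated molecules, in electronic energy at M06-2X/6-311+G(d,p)//B3LYP-D3(BJ)/def2-SVP in the gas phase. The step as a whole shows a reaction energy of -65.4 kcal/mol between the separate, relaxed molecules of the two sides, in electronic energy at M06-2X/6-311+G(d,p)//B3LYP-D3(BJ)/def2-SVP in the gas phase. From B3LYP-D3(BJ)/def2-SVP to M06-2X/6-311+G(d,p)//B3LYP-D3(BJ)/def2-SVP the barrier, counted from the separated molecules, rises by 3.1 kcal/mol; both barriers are in electronic energy in the gas phase.

Two levels remain, and ωB97X-D/def2-TZVP is the next. You get a barrier that comes to 9.3 kcal/mol above the separated molecules, in electronic energy at ωB97X-D/def2-TZVP//B3LYP-D3(BJ)/def2-SVP in the gas phase. With it goes a reaction energy of -62.3 kcal/mol between the separate, relaxed molecules of the two sides, in electronic energy at ωB97X-D/def2-TZVP//B3LYP-D3(BJ)/def2-SVP in the gas phase. From B3LYP-D3(BJ)/def2-SVP to ωB97X-D/def2-TZVP//B3LYP-D3(BJ)/def2-SVP the barrier, counted from the separated molecules, rises by 6.3 kcal/mol; both barriers are in electronic energy in the gas phase.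

And the last one, ωB97M-V/def2-TZVP? The calculation arrives at a barrier that comes to 7.1 kcal/mol above the separated molecules, in electronic energy at ωB97M-V/def2-TZVP//B3LYP-D3(BJ)/def2-SVP in the gas phase. The step closes with a reaction energy of -66.0 kcal/mol between the separate, relaxed molecules of the two sides, in electronic energy at ωB97M-V/def2-TZVP//B3LYP-D3(BJ)/def2-SVP in the gas phase. From B3LYP-D3(BJ)/def2-SVP to ωB97M-V/def2-TZVP//B3LYP-D3(BJ)/def2-SVP the barrier, counted from the separated molecules, rises by 4.1 kcal/mol; both barriers are in electronic energy in the gas phase.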